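`[CH:4]#[N+:5][S-:3].C[CH:9]=[CH2:7]`

Two bonds have to be made in this step, C4-C9 and S3-C7, and none breaks outright. C9-C7 drops to a single bond, and C4-N5, drawn as a triple bond in the reactant, is drawn as a double bond in the product. In `[CH:4]#[N+:5][S-:3]`, a chain of three atoms, C4 carries one hydrogen, N5 bears the positive formal charge and S3 the negative one. In `[CH2:7]=[CH:9]C`, the methyl group stands on C9, and C7 is the methylene end of the double bond. The two ends of the chain attach to the two carbons of that double bond: C4 to C9, and S3 to C7. The nitrogen-sulfur bond stays in place, and `C[C@H:9]1[CH:4]=[N:5][S:3][CH2:7]1` is a ring of five atoms, C9, C4, N5, S3 and C7, with both formal charges gone.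

The saddle point of this step and the minima on both sides were optimised at B3LYP-D3(BJ)/def2-SVP, and every other level used here is a single point on those geometries. How high is the barrier at the level of the geometries? What do the two other levels give for this same saddle point? How far apart do the reaction energies lie? The drawings leave all three questions open.

Unless something else is named, an energy here is an electronic energy at B3LYP-D3(BJ)/def2-SVP in the gas phase, and a barrier is counted from the separated molecules. For the climb to the saddle point, the calculation finds a barrier of 5.5 kcal/mol in electronic energy above the separated molecules at B3LYP-D3(BJ)/def2-SVP in the gas phase. With another basis set, on those geometries, the calculation yields a barrier of 7.3 kcal/mol in electronic energy above the separated molecules at B3LYP-D3(BJ)/def2-TZVP//B3LYP-D3(BJ)/def2-SVP in the gas phase. With another functional on the original basis set, again on the same geometries, the calculation arrives at a barrier of 9.1 kcal/mol in electronic energy above the separated molecules at ωB97X-D/def2-SVP//B3LYP-D3(BJ)/def2-SVP in the gas phase.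

Now the step as a whole, from the open chain and its partner to the ring. The optimised structures carry a -46.1 kcal/mol reaction energy in electronic energy between the separate, relaxed molecules of the two sides at B3LYP-D3(BJ)/def2-SVP in the gas phase. On those geometries, the other basis set yields a -44.0 kcal/mol reaction energy in electronic energy between the separate, relaxed molecules of the two sides at B3LYP-D3(BJ)/def2-TZVP//B3LYP-D3(BJ)/def2-SVP in the gas phase. On the same geometries, the other functional yields a -52.4 kcal/mol reaction energy in electronic energy between the separate, relaxed molecules of the two sides at ωB97X-D/def2-SVP//B3LYP-D3(BJ)/def2-SVP in the gas phase.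

What separates each of the other levels from the level of the geometries, for the barrier alone? Taking the basis set in turn, set against B3LYP-D3(BJ)/def2-SVP, B3LYP-D3(BJ)/def2-TZVP//B3LYP-D3(BJ)/def2-SVP raises the barrier, counted from the separated molecules, by 1.7 kcal/mol, both in electronic energy in the gas phase. Taking the functional next, set against B3LYP-D3(BJ)/def2-SVP, ωB97X-D/def2-SVP//B3LYP-D3(BJ)/def2-SVP raises the barrier, counted from the separated molecules, by 3.6 kcal/mol, both in electronic energy in the gas phase.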